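At the reactant end of the path, before any bond has started to change, two molecules are present. One is dichlorocarbene, `[Cl:7][C:1][Cl:8]`, whose carbon C1 is bonded only to the two chlorine atoms Cl7 and Cl8. The other is an alkynyl aldehyde, `C[C:6]#[C:3]C=O`, a chain of four carbons with a triple bond between C6 and C3. The whole step is drawn as `[Cl:7][C:1][Cl:8].C[C:6]#[C:3]C=O>>C[C:6]1=[C:3](C=O)[C@@:1]1([Cl:7])[Cl:8]`. As drawn, from left to right, this step is an addition of a singlet carbene to an alkyne (a cyclopropene forms).

C1 bears no hydrogen, and the two chlorine atoms are the only groups on it. The two ends of the triple bond differ from each other. C6 bears a methyl group. C3 bears an aldehyde group, attached through the aldehyde carbon, with the carbon-oxygen double bond one atom further out. Neither alkyne carbon bears a hydrogen.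

Two bonds form in this step, C1-C6 and C1-C3, and both of them start from the same atom, C1. The two new bonds are not equivalent as drawn. C1-C6 ends at the carbon with the methyl group, and C1-C3 ends at the carbon with the aldehyde group. C6-C3 drops to a double bond. No bond breaks as drawn. Cl7-C1 and C1-Cl8 are drawn as single bonds on both sides of the arrow, and the methyl group and the aldehyde group are drawn unchanged.

The drawn product, `C[C:6]1=[C:3](C=O)[C:1]1([Cl:7])[Cl:8]`, holds a three-membered ring. The members of this ring are C1, C3 and C6. C1 goes from two bonds to four and now carries Cl7, Cl8, C3 and C6. C6 has a single bond to the methyl carbon, a double bond to C3 and a single bond to C1. C3 has a single bond to the aldehyde carbon, a double bond to C6 and a single bond to C1. The aldehyde group therefore sits directly on one end of the ring double bond, and the methyl group sits on the other end.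

Energies are electronic, at B3LYP-D3(BJ)/def2-SVP in the gas phase, counted from the complex of the two partners; how far a bond has come means the share made of its change in Wiberg bond order between the path's two ends. 2.6 kcal/mol is the barrier, -63.8 kcal/mol the reaction energy. The saddle point in numbers: C1-C6 2.26 Å (bond order 0.22) and C1-C3 2.62 Å (bond order 0.17). At the saddle point the two forming bonds have come 18% of their way on the mean; its class, 45 steps computed alike, has a median of 26%, with eight of ten from 18% to 31%: this step lies at the lower edge of that span. Up to a reaction energy of -66.8 kcal/mol, their median, these steps make up the more downhill half, with saddle points at a median of 26%; the other half at 24%: in this class the two halves do not part clearly; this step is of the less downhill half. Its class beside two others computed alike, in the order of their median reaction energies; each gives that median and the median of how far the bonds have come at the saddle points: this step's class, 45 steps: -66.8 kcal/mol, 26%; a four-electron ring opening of a 2H-oxete, 209 steps: -27.6 kcal/mol, 48%; an electrocyclic ring opening of a cyclobutenone to a vinylketene, 632 steps: -1.5 kcal/mol, 59%.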